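The methyl member: `C/[CH:4]=[CH:5]/C.CC(C)[C:1](=[O:6])[O:8][OH:3]>>C[C@@H:4]1[C@@H:5](C)[O:3]1.CC(C)[C:1]([OH:6])=[O:8]`. The methylsulfonyl member: `CS(=O)(=O)/[CH:5]=[CH:4]/C.CC(C)[C:1](=[O:6])[O:8][OH:3]>>CS(=O)(=O)[C@H:5]1[C@H:4](C)[O:3]1.CC(C)[C:1]([OH:6])=[O:8]`. Read from left to right, both reactions drawn here are of one class: each is an epoxidation of an alkene by a peracid (the Prilezhaev reaction).

Same in both: the oxidant, a peracid with an isopropyl group on the carbonyl carbon C1. C1 carries the carbonyl oxygen O6 and the peroxy oxygen O8; O8 is bonded to O3, and O3 carries H3. The other partner is an alkene with the double bond C4-C5, drawn trans, and a methyl group on C4. As drawn, O3 ends up bonded to both alkene carbons: C4-O3 and C5-O3 form. O3-O8 breaks, O3-H3 breaks and H3-O6 forms, so the hydrogen passes from O3 to the carbonyl oxygen. C4-C5 drops to a single bond, C1-O6 drops to a single bond, and O8-C1 rises to a double bond.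

The one changed group sits on C5: a methyl group in the methyl member, a methylsulfonyl group, attached through sulfur, in the methylsulfonyl member. C5 gains a bond in the reaction, so the varied group stands directly on a reacting atom.

The products are an epoxide, a three-membered ring of two carbons and one oxygen, and the carboxylic acid left from the peracid. The ring carries two methyl groups in the methyl member, and one methyl and one methylsulfonyl group in the methylsulfonyl member.

The numbers compared are electronic energies at B3LYP-D3(BJ)/def2-SVP; the two barriers have the same kind of zero: the separated molecules; both media use one set of geometries, optimised in the gas phase; gaps of 1.0 kcal/mol or less are left uncalled. In the gas phase the calculation gives 10.2 kcal/mol for the methyl member and 12.7 kcal/mol for the methylsulfonyl member, a gap of 2.5 kcal/mol with the methyl member as the lower. In a conductor-like polarizable continuum model of toluene one finds a barrier of 9.0 kcal/mol for the methyl member and of 13.2 kcal/mol for the methylsulfonyl member, a gap of 4.2 kcal/mol with the methyl member as the lower. Going from the gas phase to the conductor-like model of toluene, the barrier of the methyl member moves by -1.2 kcal/mol, that of the methylsulfonyl member by +0.5 kcal/mol; with its sign, as the methylsulfonyl member's barrier less the methyl member's, the gap reads +2.5 kcal/mol and then +4.2 kcal/mol: a move of 1.7 kcal/mol. Over 549 counted pairs, made of 402 reactions of this class, the median size of a barrier's move is 0.8 kcal/mol, that of a gap's move 0.3 kcal/mol; 0.7 kcal/mol or less is the move of eight gaps in ten; 388 of the pairs have a gap that is called in the gas phase: in the conductor-like model of toluene the order is kept in 357 of these, turned round in none and too close to call in 31; the count takes in this pair too. For a further pair of this class, the estimate of the gap in the conductor-like model of toluene is the gap in the gas phase, to within 0.7 kcal/mol in eight cases of ten; against a gap's 0.3 kcal/mol, a barrier's own median move is 0.8 kcal/mol: twice as much or more; how true the continuum model is lies outside these numbers. Worked on this pair: a move of 1.7 kcal/mol, beyond the allowance of 0.7 kcal/mol; the order of the two holds, with the methyl member the lower in the gas phase as in the conductor-like model of toluene.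

How often such an estimate holds was counted on some computed cases of the class; for further cases it may hold less often.

B3LYP-D3(BJ)/def2-SVP puts the gas-phase barriers too low. On the same geometries ωB97M-V/def2-TZVP gives gas-phase barriers of 21.5 kcal/mol for the methyl member and 25.5 kcal/mol for the methylsulfonyl member, though it may overshoot there.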